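`C[C:1]1(C)[CH:8]=[CH:2][C:5]1(N)N`

The case opens on one bond of a small ring: in step 1 C5-C1 breaks. The reactant is `CC1(C)C=CC1(N)N`, written with labels as `C[C:1]1(C)[CH:8]=[CH:2][C:5]1(N)N`. It is a four-membered carbon ring that holds one double bond. C1 bears two methyl groups and C5 bears two amino groups, and these two carbons are neighbours in the ring. C8 and C2 are the alkene carbons, C8 bonded to C1 and C2 bonded to C5.

Between the drawings of reactant and product, every bond of the ring changes. C5-C1 breaks, and with it the ring is open. C5-C2 rises to a double bond, C2-C8 drops to a single bond, and C1-C8 rises to a double bond. What this leaves is `CC(C)=CC=C(N)N`, with labels `C[C:1](C)=[CH:8][CH:2]=[C:5](N)N`. It is an open chain in which C1, C8, C2 and C5 stand in a row, with a double bond at each terminus of the row and a single bond in the middle. The methyl groups remain on C1 and the amino groups on C5. The two substituted carbons, neighbours in the reactant, are the termini of the conjugated chain in the product.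

The pictures available are the reactant, the saddle point and the product, and the discussion is confined to them. At the saddle point of the first step the reacting atoms form a ring of four atoms. How widely are C5 and C1 parted in that picture, and what do the other three bonds of the ring look like there? A word on the measures comes before the numbers: the charges are IAO charges and the bond orders are of Wiberg's kind, in the IAO basis, at B3LYP-D3(BJ)/def2-SVP on the data set's geometries. The optimised saddle point has a C5-C1 distance of 2.21 Å at the saddle point of step 1 and a bond order of 0.43 for C5-C1. Around the rest of the ring the calculation finds a bond order of 1.15 for C5-C2, a bond order of 1.65 for C2-C8 and a bond order of 1.25 for C1-C8. Which of these bonds stands nearest to its value in the product? The bond orders of the two sides, which such a comparison needs, are not among the numbers at hand, and the question is left open.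

An atom keeps its label through the whole chain. Among like atoms of a molecule, which one carries a label on is our convention, no finding.

The second step takes `C[C:1](C)=[CH:8][CH:2]=[C:5](N)N` as its reactant. In step 2 C1-C2 forms. In the open chain C1 and C2 are the two neighbours of C8. A bond between them closes a ring in which C8 is the remaining member. The ring made in this way is three-membered. In the drawings C1-C8 drops to a single bond and C5-C2 drops to a single bond. The product is `CC1(C)[CH-][C@@H]1C(N)=[NH2+]`, with labels `C[C:1]1(C)[C@@H:2]([C:5](N)=[NH2+])[CH-:8]1`. C5 stands outside the new ring as a substituent on C2. One of the carbon-nitrogen bonds at C5 is drawn double, with a positive formal charge on that nitrogen, and C8 bears a negative formal charge, while the molecule as a whole is neutral. C2 is drawn as a stereocentre. Do the formal charges of this drawing have a counterpart in the computed charges of the product? The numbers at hand leave that open as well.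

How close are C1 and C2 at the saddle point of the second step? The computed geometry shows a C1-C2 distance of 1.75 Å at the saddle point of step 2 and a bond order of 0.58 for C1-C2. For the two neighbouring bonds this picture has a bond order of 1.25 for C1-C8 and a bond order of 1.36 for C5-C2.

From the first structure to the last, by the labels: C1-C2 is there at the end and was not at the start; C5-C1 was there at the start and is not at the end.

How high do the two saddle points stand, and where do the two products lie?

All energies here are electronic energies, without zero-point or thermal corrections, at B3LYP-D3/TZVP in the gas phase; a barrier counts from the molecule before its step, optimised on its own. The RGD1 data set reports no path followed from any of these saddle points at a DFT level: it tied each to its reaction by a trained classifier; the energies, at B3LYP-D3/TZVP, are the set's; the bond orders and charges, at B3LYP-D3(BJ)/def2-SVP on its geometries, are ours. The data set lists step 1 in the opposite direction: there the side told here as the reactant is listed as the product, and the barrier told here is counted from the data set's own energies of the saddle point and of that side.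

Each step is an entry of its own in the data set; we have joined them: one entry's product is the next entry's reactant, and its energies in the two entries agree within 0.05 kcal/mol. Whether a molecule would take this road, the numbers do not say. Step by step, in kcal/mol from the starting molecule, a minus sign for below: barrier 20.9, saddle point 20.9, product -28.5; barrier 68.2, saddle point 39.7, product 36.7.

How such a height is made can be shown on the second step: the product of step 1 lies 28.5 kcal/mol below the starting molecule; step 2's barrier is 68.2 kcal/mol; so its saddle point lies 39.7 kcal/mol above the starting molecule. On the top of this road, the highest point of this chain is the saddle point of step 2, 39.7 kcal/mol above the starting molecule. The largest rise from a point of this chain to a later saddle point is 68.2 kcal/mol, from the product of step 1 to the saddle point of step 2. Where does that leave the three-membered ring product? This chain ends 36.7 kcal/mol above the starting molecule. For the open-chain molecule between the two steps, both directions can be set side by side: from the product of step 1 the way back is lower than the way on: 49.5 kcal/mol back over step 1's saddle point, 68.2 kcal/mol on over step 2's. What remains is the comparison of the two steps: step 2 has the largest barrier, 68.2 kcal/mol, which is also the largest rise to any later saddle point: judged by electronic energy, it is the slowest step of this chain.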